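As drawn in `CO[C:6]1=[CH:7]C[CH:1]=[CH:5]1.N#C[C:3]#[CH:4]>>CO[C:6]1=[CH:5][C@H:1]2C[C@@H:7]1[C:3](C#N)=[CH:4]2`, a methoxy group sits on C6, next to the diene end C7, and a cyano group sits on the alkyne carbon C3. The diene is a cyclopentadiene with one methoxy group: its ring of five carbons holds the double bonds C7-C6 and C5-C1, linked by the single bond C6-C5, and a methylene carbon joins the diene ends C7 and C1. C7, C1 and C5 each carry one hydrogen. The partner is cyanoacetylene, whose triple bond C3-C4 has a hydrogen on C4. Two bonds form: C7-C3 joins the diene end beside the methoxy-bearing carbon to the cyano-bearing alkyne carbon, and C1-C4 joins the other diene end to the hydrogen-bearing alkyne carbon. C7-C6 and C5-C1 each drop to a single bond, C6-C5 rises to a double bond, and C3-C4 drops to a double bond. The new ring has six atoms: C7, C6, C5, C1, C4 and C3. In the product, C7 and C1 are saturated carbons, each bearing a hydrogen, the methylene carbon and a new bond to a carbon of the former alkyne. A card (the numbers of one class's reactions, counted together) of this reaction's class rests on 36 reactions that we have computed ourselves; each is, as drawn, a Diels-Alder reaction with an alkyne as the dienophile; these reactions all pair cyanoacetylene or dicyanoacetylene with a cyclopentadiene or a furan that bears one group, or with a 1,3-butadiene that bears one or two groups; their size: 10 to 11 non-hydrogen atoms in all. All energies here are electronic, at ωB97M-V/def2-TZVP//B3LYP-D3(BJ)/def2-SVP in the gas phase, and a barrier is measured from the separated molecules. With 17.5 kcal/mol as their median, eight of ten of the card's barriers fall between 15.7 kcal/mol and 22.2 kcal/mol. For a member left out, the estimate by the others' median lies 2.0 kcal/mol from its calculated barrier on the mean; it comes within two kcal/mol for 64% of the members. Made without this reaction, the estimate is 17.5 kcal/mol. Computed for this reaction itself, the barrier is 16.2 kcal/mol. Against the card's middle eight tenths this barrier lies inside the span. The estimate is 1.3 kcal/mol too high; this miss is smaller than the card's mean error, 2.0 kcal/mol. For the two forming bonds the card keeps two counts: one of the shorter and one of the longer in each reaction; at the saddle point, the shorter forming bond (C1-C4 here): between 1.97 Å and 2.21 Å in eight of ten of the card's reactions, 2.07 Å by the card's estimate, 2.09 Å in the calculation; the longer forming bond (C7-C3 here): between 2.37 Å and 2.76 Å in eight of ten of the card's reactions, 2.52 Å by the card's estimate, 2.42 Å in the calculation.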